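`Cl[C:4]#[N+:6][O-:5].C/[CH:7]=[N:9]/c1ccc(F)cc1`

At the transition state the reacting atoms form a ring of five atoms: C4, N6 and O5 from `[O-][N+]#CCl`, C7 and N9 from `C/C=N/c1ccc(F)cc1`. The step as drawn is `Cl[C:4]#[N+:6][O-:5].C/[CH:7]=[N:9]/c1ccc(F)cc1>>C[C@H:7]1[O:5][N:6]=[C:4](Cl)[N:9]1c1ccc(F)cc1`. The step drawn here, read from left to right, is a 1,3-dipolar cycloaddition of a nitrile oxide to an imine.

Start with the two sides of the arrow. C4 carries the chlorine and is joined to N6, which bears O5. C7 carries the methyl group and a hydrogen and is doubly bonded to N9, which bears the fluorinated aryl ring. Two bonds form, C4-N9 and O5-C7, and they close one ring. N9-C7 drops to a single bond. C4-N6 is drawn triple on the left and double on the right. How high is the climb to the saddle point? Can one number stand for that height?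

The setting, unless another is named: electronic energy, ωB97M-V/def2-TZVP//B3LYP-D3(BJ)/def2-SVP, the gas phase, with a barrier measured from the separated molecules. The climb comes out as a 5.6 kcal/mol barrier at ωB97M-V/def2-TZVP//B3LYP-D3(BJ)/def2-SVP in the gas phase, in electronic energy, above the separated molecules.

What happens once the vibrations enter at their zero point? The same saddle point then has a 6.4 kcal/mol barrier at ωB97M-V/def2-TZVP//B3LYP-D3(BJ)/def2-SVP in the gas phase, in electronic energy with zero-point energy, above the separated molecules. Going from electronic energy to electronic energy with zero-point energy at B3LYP-D3(BJ)/def2-SVP in the gas phase moves the barrier, counted from the separated molecules, by 0.8 kcal/mol: the two values count as about the same.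

And with the thermal terms of an enthalpy? This kind of energy gives a 5.5 kcal/mol barrier at ωB97M-V/def2-TZVP//B3LYP-D3(BJ)/def2-SVP in the gas phase, in enthalpy, above the separated molecules. Going from electronic energy to enthalpy at B3LYP-D3(BJ)/def2-SVP in the gas phase moves the barrier, counted from the separated molecules, by 0.1 kcal/mol: the two values count as about the same.

Which number comes with free energy? The saddle point here has a 19.9 kcal/mol barrier at ωB97M-V/def2-TZVP//B3LYP-D3(BJ)/def2-SVP in the gas phase, in free energy (harmonic, 1 atm), above the separated molecules. Going from electronic energy to free energy (harmonic, 1 atm) at B3LYP-D3(BJ)/def2-SVP in the gas phase raises the barrier, counted from the separated molecules, by 14.3 kcal/mol.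

What does another handling of the low modes do to that free energy? The climb now stands at a 19.4 kcal/mol barrier at ωB97M-V/def2-TZVP//B3LYP-D3(BJ)/def2-SVP in the gas phase, in free energy (low modes after Grimme, 1 atm), above the separated molecules. Going from electronic energy to free energy (low modes after Grimme, 1 atm) at B3LYP-D3(BJ)/def2-SVP in the gas phase raises the barrier, counted from the separated molecules, by 13.8 kcal/mol.

One choice remains open, the standard state. A standard state is the reference assigned to each species when its free energy is quoted, a fixed pressure for a gas and a fixed molar concentration for a dissolved species. Which barriers belong to the molar reference? The harmonic treatment gives an 18.0 kcal/mol barrier at ωB97M-V/def2-TZVP//B3LYP-D3(BJ)/def2-SVP in the gas phase, in free energy (harmonic, 1 M), above the separated molecules. Going from electronic energy to free energy (harmonic, 1 M) at B3LYP-D3(BJ)/def2-SVP in the gas phase raises the barrier, counted from the separated molecules, by 12.4 kcal/mol. The other treatment of the low modes gives a 17.5 kcal/mol barrier at ωB97M-V/def2-TZVP//B3LYP-D3(BJ)/def2-SVP in the gas phase, in free energy (low modes after Grimme, 1 M), above the separated molecules. Going from electronic energy to free energy (low modes after Grimme, 1 M) at B3LYP-D3(BJ)/def2-SVP in the gas phase raises the barrier, counted from the separated molecules, by 11.9 kcal/mol.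

Where does the step lead, once the ring has closed? The step ends with a reaction energy of -47.0 kcal/mol at ωB97M-V/def2-TZVP//B3LYP-D3(BJ)/def2-SVP in the gas phase, in electronic energy, between the minima at the two ends of the path. The calculation also has a reaction energy of -38.8 kcal/mol at B3LYP-D3(BJ)/def2-SVP in the gas phase, in electronic energy, between the minima at the two ends of the path.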